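The forecaster saw the structures, the bonds that change, the level, the medium and what was asked; it saw no number of the calculation. Everything it concluded came from the drawing alone. The step before it, as drawn, is `Br[c:2]1o[cH:3][cH:1][cH:5]1.O=C1C=C(Cl)C(=O)[CH:6]=[CH:4]1>>O=C1C=C(Cl)C(=O)[C@@H:6]2[C@H:3]3O[C@:2](Br)([CH:5]=[CH:1]3)[C@H:4]12`. As drawn, from left to right, this step is a Diels-Alder reaction. Partner A is `Br[c:2]1[cH:5][cH:1][cH:3]o1`, which bears C1, C2, C3 and C5, and partner B is `O=C1[CH:4]=[CH:6]C(=O)C(Cl)=C1`, which bears C4 and C6.

The drawing can be read with some care. Partner A is a five-membered ring with one oxygen. C2 and C3 are the two carbons bonded to that oxygen, C2 carries the bromine and C3 a hydrogen, while C5 and C1 complete the ring, with C5 bonded to C2 and C1 bonded to C3. Partner B is a six-membered ring with two carbonyl groups. C4 and C6 are joined by the ring double bond that bears no chlorine, and each of them is bonded to a carbonyl carbon. The chlorine stands on the other ring double bond. In the product C2-C4 and C3-C6 are new bonds, and they close a new ring of six atoms. C5-C1 rises to a double bond, C2-C5 and C1-C3 drop to single bonds, and C4-C6 drops to a single bond. The oxygen remains as a bridge between C2 and C3.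

From these structures the forecaster reasoned that partner A should be a reluctant but workable diene. It reasoned that the bromine on C2 would slightly lower that reactivity. The forecaster judged that partner B should be a strong acceptor, with two carbonyl groups and a chlorine adding withdrawal. It expected the polarity between the partners to ease the electronic part of the barrier. The forecaster argued that the free energy must also carry an entropy penalty for bringing two rings together. The forecaster reasoned that the bromine on C2 should make that end harder to reach and less nucleophilic, so C2-C4 should lag. The bare end at C3 should reach C6 sooner. The forecaster expected an early transition state because the ring of partner A should give up its stabilisation only gradually and the forming bonds should still be long.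

For what follows, unless something else is named, barriers are counted from the separated molecules and given in free energy (harmonic, 1 M), in the gas phase, at PBE0-D3(BJ)/def2-SVP//B3LYP-D3(BJ)/def2-SVP. The path runs in one stage. How high is the climb? The computed profile has a barrier that comes to 19.4 kcal/mol above the separated molecules, in free energy (harmonic, 1 M) at PBE0-D3(BJ)/def2-SVP//B3LYP-D3(BJ)/def2-SVP in the gas phase. The blind forecast of 28.0 kcal/mol for the barrier in free energy (harmonic, 1 M) above the separated molecules at PBE0-D3(BJ)/def2-SVP//B3LYP-D3(BJ)/def2-SVP in the gas phase came out 8.6 kcal/mol too high. For the step as a whole the calculation arrives at a reaction energy of -2.5 kcal/mol between the separate, relaxed molecules of the two sides, in free energy (harmonic, 1 M) at PBE0-D3(BJ)/def2-SVP//B3LYP-D3(BJ)/def2-SVP in the gas phase. Of the two orbital pairings between the partners, the gap from the HOMO of partner A to the LUMO of partner B at B3LYP-D3(BJ)/def2-SVP, 2.4 eV, is smaller than the gap from the HOMO of partner B to the LUMO of partner A at B3LYP-D3(BJ)/def2-SVP, 7.6 eV.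

How far apart are the reacting carbons at the saddle point? The optimised structure has a C2-C4 distance of 2.11 Å at the transition state. The forecast of 2.40 Å for C2-C4 came out 0.29 Å too long. The second new bond stands at a C3-C6 distance of 2.03 Å. The forecast of 2.15 Å for C3-C6 came out 0.12 Å too long, which counts as a hit. Side by side, C3-C6 at the transition state, 2.03 Å, is shorter than C2-C4, 2.11 Å. The distances then settle at a C2-C4 distance of 1.58 Å at the product end of the path and a C3-C6 distance of 1.58 Å.

What remains is the character of the saddle point. By bond order is meant the Wiberg bond order in the IAO basis, by charge the IAO charge, at B3LYP-D3(BJ)/def2-SVP. The new bonds appear there as C2-C4 with a bond order of 0.44 at the transition state and C3-C6 with a bond order of 0.48. Within the ring of partner A the calculation has C5-C1 with a bond order of 1.62, C2-C5 with a bond order of 1.22 and C1-C3 with a bond order of 1.22. Partner B contributes C4-C6 with a bond order of 1.30. Measured against the whole path, C2-C4 stands at 47% of its change in bond order, and C3-C6 stands at 52% of its change in bond order. The computed structure also carries a synchronicity of 0.95 at the transition state. The two forming bonds have made 49% of their change in bond order on average at the transition state. The blind forecast that the transition state would be early does not hold: the saddle point is central. For steps much like this one the more reliable ωB97M-V/def2-TZVP puts the reaction energy about 4 kcal/mol higher than PBE0-D3(BJ)/def2-SVP does, which would make it about +2 kcal/mol in free energy for this step. In free energy the step is therefore uphill, not downhill. For steps of this kind ωB97M-V/def2-TZVP puts the barrier about 9 kcal/mol higher than PBE0-D3(BJ)/def2-SVP does.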